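`C1COC([C:9](/[CH:8]=[CH:5]\[CH:4]=[CH2:6])=[CH2:1])O1>>C1COC([C:9]2=[CH:8][CH:5]=[CH:4][CH2:6][CH2:1]2)O1`

`c1ccc(O[C:9](/[CH:8]=[CH:5]\[CH:4]=[CH2:6])=[CH2:1])cc1>>c1ccc(O[C:9]2=[CH:8][CH:5]=[CH:4][CH2:6][CH2:1]2)cc1`

Taken from left to right as drawn, the one reaction is a 6 pi electrocyclic ring closure and so is the other.

The single change between the two structures is the group on C9: the 1,3-dioxolan-2-yl member carries a 1,3-dioxolan-2-yl group there, and the phenoxy member carries a phenoxy group. The left-hand side of each reaction is an open chain of six carbon atoms, linked in the order C1, C9, C8, C5, C4, C6, with three carbon-carbon double bonds: C9-C1, C5-C8 and C6-C4. The right-hand side of each reaction is a six-membered carbon ring holding two double bonds. For both members the same changes apply. C6-C1 forms and closes the ring. C9-C1, C5-C8 and C6-C4 each drop to a single bond, and C4-C5 and C8-C9, single on the left-hand side, each rise to a double bond. No bond between two atoms is gone. On both sides the group stands on C9, itself an atom whose bonds change, and C9 is bonded to C1, one end of the new bond. In the 1,3-dioxolan-2-yl member, C9 is bonded to the group's ring carbon between its two oxygen atoms; in the phenoxy member, C9 is bonded to the oxygen atom that carries the benzene ring.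

Either member's reaction energy is a difference between the reactant and the product, each at its lowest located minimum: right-hand side less left-hand side; reaction energies are ranked with their signs, the more negative being the lower, and not ranked at 1.0 kcal/mol or less apart; the structures of reactants and products were optimised once, in the gas phase, and both media use them; neither the kind of energy nor the level changes: each number is an electronic reaction energy at B3LYP-D3(BJ)/def2-SVP. For the reaction energy in the gas phase the calculation returns -21.2 kcal/mol for the 1,3-dioxolan-2-yl member and -19.0 kcal/mol for the phenoxy member: a difference of 2.2 kcal/mol, and the 1,3-dioxolan-2-yl member lies lower. The 1,3-dioxolan-2-yl member's reaction energy in a conductor-like polarizable continuum model of toluene amounts to -21.2 kcal/mol, the phenoxy member's to -18.9 kcal/mol: a difference of 2.3 kcal/mol, and the 1,3-dioxolan-2-yl member lies lower. The difference, the phenoxy member's reaction energy less the 1,3-dioxolan-2-yl member's, is what a formal exchange would cost or give: the phenoxy member's reaction forwards together with the 1,3-dioxolan-2-yl member's backwards. The shifts from the gas phase to the conductor-like model of toluene are 0.0 kcal/mol (the 1,3-dioxolan-2-yl member) and +0.1 kcal/mol (the phenoxy member); the difference was +2.2 kcal/mol and becomes +2.3 kcal/mol: a change of 0.1 kcal/mol. For 108 pairs from 88 reactions of the class, the median sizes are 0.2 kcal/mol for the shift of a reaction energy and 0.1 kcal/mol for the change of a difference; in eight pairs out of ten the change stays at 0.3 kcal/mol or less; for the 81 pairs that can be ranked in the gas phase, the ranking in the conductor-like model of toluene is the same in 77, reversed in none and too close to call in 4; that count includes this pair. For a pair of the class that was not counted, no correction is applied: the difference in the gas phase is taken over in the conductor-like model of toluene, and eight times out of ten that misses by 0.3 kcal/mol or less; of the 81 ranked pairs the ranking survives in 77; one reaction energy alone shifts by 0.2 kcal/mol in the median, at least double the 0.1 kcal/mol of a difference; whether the continuum model is right in itself, these counts do not say. Held against that rule, this pair's difference changes by 0.1 kcal/mol, within the rule's 0.3 kcal/mol; in the gas phase as in the conductor-like model of toluene, the lower reaction energy belongs to the 1,3-dioxolan-2-yl member.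

How often such an estimate holds was counted on some computed cases of the class; for further cases it may hold less often.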